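`NC(O)[CH3:3].O=[C:7]=[CH2:6]`

Bonds to track for this one, by label: C3-C7, C6-H3, C3-H3 and C6-C7, all in `NC(O)[CH3:3].O=[C:7]=[CH2:6]>>NC(O)[CH2:3][C:7](=O)[CH3:6]`. In this step a carbon-carbon bond forms, a carbon-hydrogen bond forms, a carbon-hydrogen bond breaks and a carbon-carbon double bond becomes a single bond; the steps of its class, steps that start from two molecules, taken from a public data set and computed anew, all share this pattern of bonds between the same elements. In the steps of one class the same bonds change and the same ones share an atom; the members have at most 10 non-hydrogen atoms.

Note to self, start with who is who. One molecule, `[CH3:3]C(N)O`, is a two-carbon chain. C3 is its methyl carbon, so it carries three hydrogens, and H3 is the one of those that moves. The carbon next to C3 bears an amino group, a hydroxyl group and one hydrogen. The other molecule, `[CH2:6]=[C:7]=O`, is ketene. Its C7 has two double bonds, one to the oxygen and one to C6, and C6 is a methylene end with two hydrogens. Neither molecule has a formal charge.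

Now the changes, read off the labels. C3-H3 breaks and C6-H3 forms, which puts H3 on C6. C3-C7 forms, and that is the bond joining the two molecules. C6-C7 drops to a single bond. At the saddle point, the reacting atoms C3, H3, C6 and C7 form a ring of four atoms.

What is new in the product, `[CH3:6][C:7](=O)[CH2:3]C(N)O`, is a ketone carbon: C7 keeps its oxygen and bears C3 and C6, C6 is a methyl group, and C3 is a methylene carbon.

In this class two molecules meet at the saddle point; level, geometries and harmonic frequencies: B3LYP-D3(BJ)/def2-SVP; ideal gases, 298.15 K, 1 atm each; barriers count from the separated molecules. To the electronic barrier are added the changes in zero-point energy and thermal enthalpy and the entropy term, which is minus the temperature times the change in entropy. This step's barrier is 60.1 kcal/mol in electronic energy and 70.4 kcal/mol in free energy: a correction of +10.3 kcal/mol. At the saddle point the two partners travel and tumble as one body; the free motion that is lost shows in the entropy term, +11.7 kcal/mol by itself. Counted over 72 of the class's steps, the correction has a median of +12.5 kcal/mol; the middle four fifths reach from +10.0 kcal/mol to +14.5 kcal/mol; the step told here lies inside that range. On a further step of the class add 12.5 kcal/mol to the electronic barrier and keep a margin of 2.5 kcal/mol: that held in at least four of five counted steps. Here: 60.1 kcal/mol plus 12.5 kcal/mol makes 72.6 kcal/mol, against 70.4 kcal/mol computed: 2.2 kcal/mol apart, inside the margin.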